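`CCOC(=O)[CH2:7]/[CH:6]=[CH:10]\[CH:9]=[CH:2]/[CH:11]=[CH2:1]>>CCOC(=O)/[CH:7]=[CH:6]/[CH:10]=[CH:9]\[CH:2]=[CH:11]/[CH3:1]`

`Fc1ccc([CH2:7]/[CH:6]=[CH:10]\[CH:9]=[CH:2]/[CH:11]=[CH2:1])cc1>>Fc1ccc(/[CH:7]=[CH:6]/[CH:10]=[CH:9]\[CH:2]=[CH:11]/[CH3:1])cc1`

One class holds both reactions shown: taken from left to right as drawn, either one is a [1,7]-sigmatropic hydrogen shift.

The single change between the two structures is the group on C7: an ethoxycarbonyl group in the ethoxycarbonyl member, a 4-fluorophenyl group in the 4-fluorophenyl member. The ester group is attached through its carbonyl carbon, the aryl ring through the ring carbon opposite the fluorine. On the left-hand side of each reaction stands an open chain of seven carbons in the sequence C7, C6, C10, C9, C2, C11, C1, with C7 a saturated carbon carrying H7 and C1 a methylene end. On the right-hand side stands an isomer with that same chain, in which C1 is a methyl end carrying the former H7. In both reactions H7-C1 forms and H7-C7 breaks. C7-C6, C10-C9 and C2-C11 each rise to a double bond, while C6-C10, C9-C2 and C11-C1 each drop to a single bond. The changed group sits directly on C7, an atom whose bonds change, on both sides: on the left on the carbon bonded to H7, on the right on a carbon of the C7-C6 double bond. C7 and C1 are the opposite ends of the chain.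

Only the kind of energy changes; level and medium stay B3LYP-D3(BJ)/def2-SVP and the gas phase; the four numbers rest on the structures optimised at B3LYP-D3(BJ)/def2-SVP, on which the harmonic frequencies are computed at the same level; which member has the lower, that is the more negative, reaction energy is said only for differences above 1.0 kcal/mol; a reaction energy is, for both members, the difference between the reactant and the product, each at its lowest located minimum, left-hand side subtracted from right-hand side; in the free energies the temperature is 298.15 K and each molecule is an ideal gas at 1 atm.

For the reaction energy in electronic energy the calculation returns -6.7 kcal/mol for the ethoxycarbonyl member and -7.8 kcal/mol for the 4-fluorophenyl member: the 4-fluorophenyl member is lower in reaction energy by 1.1 kcal/mol.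

In free energy the reaction energy of the ethoxycarbonyl member is -6.7 kcal/mol and that of the 4-fluorophenyl member -7.5 kcal/mol; neither is named as the lower, since 0.8 kcal/mol is too close to call.

Run the 4-fluorophenyl member's reaction forwards and the ethoxycarbonyl member's backwards, on paper: the energy of that exchange is the 4-fluorophenyl member's reaction energy less the ethoxycarbonyl member's.

The shifts from electronic energy to free energy are 0.0 kcal/mol (the ethoxycarbonyl member) and +0.3 kcal/mol (the 4-fluorophenyl member); that takes the difference from -1.1 kcal/mol to -0.8 kcal/mol: a change of 0.3 kcal/mol.

The count for this class covers 140 pairs built from 63 reactions: one reaction energy shifts by 0.3 kcal/mol and a pair's difference by 0.5 kcal/mol (median sizes); in eight pairs out of ten the difference changes by 0.8 kcal/mol at most; of 90 pairs with a lower member in electronic energy, that member is still the lower in free energy in 80, the other one in none, and the call is too close in 10; this pair was itself counted.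

Given a further pair from this class, the difference in electronic energy is kept as the estimate in free energy, with 0.8 kcal/mol either way covering eight cases out of ten; the lower member stays the lower in 80 of 90 pairs that can be ranked; in this class one reaction energy alone shifts no more than a difference changes: 0.3 kcal/mol against 0.5 kcal/mol in the median; the accuracy of the harmonic treatment is not what these counts test.

Carried over unchanged, this pair's difference would be off by 0.3 kcal/mol, within the 0.8 kcal/mol allowed; and a ranking is possible in electronic energy (the 4-fluorophenyl member lower) but not in free energy.

How often such an estimate holds was counted on some computed cases of the class; for further cases it may hold less often.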